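`COc1ccc([N:1]2[CH2:2][CH2:8][C:9]2=O)cc1`

A methoxy-substituted aryl ring sits on the ring nitrogen N1 of the reactant, with the methoxy group para to N1, and the carbonyl oxygen sits on C9, the neighbour of N1: `COc1ccc([N:1]2[CH2:2][CH2:8][C:9]2=O)cc1>>COc1ccc([N:1]=[C:9]=O)cc1.[CH2:2]=[CH2:8]`. The step drawn here, read from left to right, is a [2+2] cycloreversion of a beta-lactam to an alkene and an isocyanate. The reactant `COc1ccc([N:1]2[CH2:2][CH2:8][C:9]2=O)cc1` holds a four-membered ring. Its members run from N1 to the methylene carbon C2, on to the methylene carbon C8, on to the carbonyl carbon C9 and back to N1. C2 and C8 each bear two hydrogens and no further group. On the product side stand two separate molecules. One is the aryl isocyanate `COc1ccc([N:1]=[C:9]=O)cc1`, in which N1 keeps its neighbour C9 and has lost C2. The other is ethene `[CH2:2]=[CH2:8]`, made up of C2, C8 and their four hydrogens. Two bonds of the ring are gone there: C8-C9 breaks and C2-N1 breaks. The two other ring bonds link the same atoms on both sides and differ in kind. C8-C2 rises to a double bond. N1-C9 rises to a double bond, and C9 then carries double bonds to N1 and to the oxygen. Reaction energies are differences between the separate, relaxed molecules of the two sides; the comparison is of electronic energies in the gas phase; both levels are run on one set of geometries, from B3LYP-D3(BJ)/def2-SVP. At B3LYP/def2-SVP this step's reaction energy is 15.3 kcal/mol; at B3LYP-D3(BJ)/def2-SVP it is 20.2 kcal/mol, a shift of +4.9 kcal/mol. In this class, with 46 steps counted, the same change of level shifts the reaction energy by +5.2 kcal/mol in the median, by +4.4 kcal/mol to +6.2 kcal/mol in eight of ten; among those counted, this step lies inside that span. Given a further step of the class, the reaction energy at B3LYP-D3(BJ)/def2-SVP is estimated as the one at B3LYP/def2-SVP plus 5.2 kcal/mol, allowing 1.0 kcal/mol (how far the span above reaches from its median); what the margin covers is the shift's spread among the counted steps, not the error of either level. This step by the rule: 15.3 kcal/mol plus 5.2 kcal/mol comes to 20.5 kcal/mol, against 20.2 kcal/mol at B3LYP-D3(BJ)/def2-SVP; the difference, 0.3 kcal/mol, is inside the margin.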